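`C/[C:2]([CH:4]=[C:9]=O)=[CH:5]\O`

Is it C2-C9 and C5-C4 that have to be made in `C/[C:2]([CH:4]=[C:9]=O)=[CH:5]\O>>C[C:2]12[C:9](=O)[CH:4]1[CH:5]2O`, which bonds give way, and how much does the barrier of this step depend on the way it is calculated?

In this step two carbon-carbon bonds form and two carbon-carbon double bonds become single bonds; the steps of its class, steps that start from one molecule, taken from a public data set and computed anew, all share this pattern of bonds between the same elements. For the class it counts which bonds change and which of them share an atom, nothing else in the molecule; no member has more than 9 non-hydrogen atoms.

The reactant is one open-chain molecule that carries a ketene and an enol. C2 bears a methyl group, is double-bonded to C5 and is singly bonded to C4. C5 bears one hydrogen and the hydroxyl group. C4 bears one hydrogen and is double-bonded to C9, and C9 is double-bonded to the ketene oxygen. C2-C9 forms, joining the methyl-bearing carbon to the ketene carbon that holds the oxygen. C5-C4 forms, joining the hydroxyl-bearing carbon to the ketene carbon that holds a hydrogen. C2-C5 drops to a single bond, and C4-C9 drops to a single bond. The product has two three-membered rings that share the C2-C4 bond: one is made of C2, C4 and C9, the other of C2, C4 and C5. C2 is now bonded to four carbons, C9 is a ketone carbon in its ring, and C5 bears the hydroxyl group in the other ring.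

Electronic energies in the gas phase, barriers from the minimum at the reactant end of the path; both levels on geometries from B3LYP-D3(BJ)/def2-SVP. +1.3 kcal/mol: by so much this step's barrier moves from M06-2X/def2-TZVP, 49.9 kcal/mol, to ωB97M-V/def2-TZVP, 51.2 kcal/mol. Eight of ten of the 53 steps of its class computed alike show a move between -2.1 kcal/mol and +1.3 kcal/mol, with a median of -0.8 kcal/mol: this step lies at the upper edge of that span. The class moves by -0.8 kcal/mol in the median, by less than its allowance; on a single step the median may help or not; for a next step computed alike expect the barrier at ωB97M-V/def2-TZVP within 2.1 kcal/mol of its barrier at M06-2X/def2-TZVP plus the class's median: eight of ten or more of the counted steps lay inside. With nothing added this step's barriers at M06-2X/def2-TZVP and at ωB97M-V/def2-TZVP lie 1.3 kcal/mol apart; the class's median added gives a sum of 49.1 kcal/mol, 2.1 kcal/mol away: within the allowance; here the barrier at M06-2X/def2-TZVP taken as it is lies nearer than the sum. This step is one of the 53 steps counted.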